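Student: If a paper quotes a barrier for this cycloaddition, how does the number depend on the level it was obtained at?

Tutor: Let us begin with the two molecules as drawn. The diene `C1[CH:3]=[CH:2][CH:1]=[CH:7]1` is a five-membered carbon ring in which a methylene group links C3 and C7, the two ends of the chain C3, C2, C1, C7. The other molecule, `O=C/[CH:4]=[CH:5]/C(F)(F)F`, has a carbon-carbon double bond between C4 and C5. C4 carries the aldehyde group, C5 carries the trifluoromethyl group, and the two groups stand trans across that double bond.

Now read the product, `O=C[C@@H:4]1[C@H:3]2C[C@H:7]([CH:1]=[CH:2]2)[C@H:5]1C(F)(F)F`. C3 is joined to C4 and C7 is joined to C5, so two bonds form: C3-C4 forms and C7-C5 forms. Within the former diene, C3-C2 drops to a single bond, C1-C7 drops to a single bond, and C2-C1 rises to a double bond. C4-C5 drops to a single bond as well. The methylene group remains as a bridge between C3 and C7, so the product is bicyclic.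

At the saddle point the reacting atoms form a ring of six atoms, the approach is endo, and the aldehyde partner is s-cis. The saddle point and the minima on both sides were optimised at B3LYP-D3(BJ)/def2-SVP in the gas phase; every other level is a single point on those structures.

Two questions are open. How high is the barrier at each of the levels? And by how much does each differ from the value at the level of the geometries?

A convention comes before any energy: energies are given in electronic energy at B3LYP-D3(BJ)/def2-SVP in the gas phase, unless something else is named, and a barrier is counted from the separated molecules.

For the barriers, keeping the structures of the saddle point and of the minima on both sides as B3LYP-D3(BJ)/def2-SVP gave them, the barrier in electronic energy above the separated molecules in the gas phase is 2.7 kcal/mol at B3LYP-D3(BJ)/def2-SVP, 13.2 kcal/mol at B3LYP/def2-SVP, 2.2 kcal/mol at B3LYP-D3(BJ)/6-31G(d), 0.4 kcal/mol at PBE0-D3(BJ)/def2-SVP and 9.7 kcal/mol at ωB97M-V/def2-TZVP.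

The reaction energies deserve a paragraph of their own. The level of the geometries yields a reaction energy in electronic energy between the separate, relaxed molecules of the two sides at B3LYP-D3(BJ)/def2-SVP in the gas phase that comes to -31.6 kcal/mol. Next comes a reaction energy in electronic energy between the separate, relaxed molecules of the two sides at B3LYP/def2-SVP//B3LYP-D3(BJ)/def2-SVP in the gas phase that comes to -22.0 kcal/mol. With the other basis set the result is a reaction energy in electronic energy between the separate, relaxed molecules of the two sides at B3LYP-D3(BJ)/6-31G(d)//B3LYP-D3(BJ)/def2-SVP in the gas phase that comes to -31.6 kcal/mol. Then there is a reaction energy in electronic energy between the separate, relaxed molecules of the two sides at PBE0-D3(BJ)/def2-SVP//B3LYP-D3(BJ)/def2-SVP in the gas phase that comes to -41.8 kcal/mol. The remaining single point has a reaction energy in electronic energy between the separate, relaxed molecules of the two sides at ωB97M-V/def2-TZVP//B3LYP-D3(BJ)/def2-SVP in the gas phase that comes to -33.8 kcal/mol.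

Now the shifts of the barrier, in the same order of levels. To start, going from B3LYP-D3(BJ)/def2-SVP to B3LYP/def2-SVP//B3LYP-D3(BJ)/def2-SVP, in electronic energy in the gas phase, raises the barrier, counted from the separated molecules, by 10.5 kcal/mol. With the basis set exchanged, going from B3LYP-D3(BJ)/def2-SVP to B3LYP-D3(BJ)/6-31G(d)//B3LYP-D3(BJ)/def2-SVP, in electronic energy in the gas phase, moves the barrier, counted from the separated molecules, by 0.4 kcal/mol, which counts as about the same. Turning to the next level, going from B3LYP-D3(BJ)/def2-SVP to PBE0-D3(BJ)/def2-SVP//B3LYP-D3(BJ)/def2-SVP, in electronic energy in the gas phase, lowers the barrier, counted from the separated molecules, by 2.3 kcal/mol. Finally, going from B3LYP-D3(BJ)/def2-SVP to ωB97M-V/def2-TZVP//B3LYP-D3(BJ)/def2-SVP, in electronic energy in the gas phase, raises the barrier, counted from the separated molecules, by 7.0 kcal/mol.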